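`C=C[C:8]#[N+:9][O-:4].CC/[CH:7]=[CH:5]/[N+](=O)[O-]>>C=C[C:8]1=[N:9][O:4][C@@H:7](CC)[C@@H:5]1[N+](=O)[O-]`

`C=C[C:8]#[N+:9][O-:4].O=[N+]([O-])/[CH:5]=[CH:7]/C1CC1>>C=C[C:8]1=[N:9][O:4][C@H:7](C2CC2)[C@H:5]1[N+](=O)[O-]`

Taken from left to right as drawn, the one reaction is a 1,3-dipolar cycloaddition of a nitrile oxide to an alkene and so is the other.

The ethyl group on C7 in the ethyl member is a cyclopropyl group in the cyclopropyl member, and this is the single change between the two reactions. The left-hand side of each reaction holds two molecules. One is a nitrile oxide, with a vinyl group on C8 of the chain C8, N9, O4, a positive formal charge on N9 and a negative formal charge on O4. The other is an alkene whose double bond is C5-C7, with a nitro group on C5 and the changed group on C7. The right-hand side of each reaction holds one molecule, built on a five-membered ring of C8, N9, O4, C7 and C5. The bond changes are the same in both members. The right-hand side has two bonds that the left-hand side lacks: C8-C5 forms, and O4-C7 forms. C5-C7 drops to a single bond. C8-N9, a triple bond on the left-hand side, is a double bond on the right-hand side, and the formal charges on N9 and O4 are gone. On both sides the changed group stands directly on C7, an atom whose bonds change; on the right-hand side C7 is the ring atom bonded to O4 and C5.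

Which member has the lower, that is the more negative, reaction energy is said only for differences above 1.0 kcal/mol; a reaction energy is, for both members, the difference between the separate, relaxed molecules of the two sides, left-hand side subtracted from right-hand side; neither kind of energy has structures of its own: structures and harmonic frequencies are those of B3LYP-D3(BJ)/def2-SVP; the level B3LYP-D3(BJ)/def2-SVP and the gas phase are common to the four reaction energies; the conditions behind a free energy are an ideal gas at 1 atm for each molecule, and 298.15 K; both reactions join two molecules into one; the entropy lost with the free motion of two molecules enters only the free energy, with a plus sign.

Taken in electronic energy, the reaction energy is -43.5 kcal/mol in the ethyl member's case and -41.2 kcal/mol in the cyclopropyl member's; the ethyl member's reaction energy is the lower of the two, by 2.3 kcal/mol.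

The ethyl member's reaction energy in free energy amounts to -25.6 kcal/mol, the cyclopropyl member's to -23.4 kcal/mol, so that the ethyl member lies 2.2 kcal/mol lower.

Run the cyclopropyl member's reaction forwards and the ethyl member's backwards, on paper: the energy of that exchange is the cyclopropyl member's reaction energy less the ethyl member's.

From electronic energy to free energy, +17.9 kcal/mol is the shift of the ethyl member's reaction energy and +17.8 kcal/mol that of the cyclopropyl member's; the difference was +2.3 kcal/mol and becomes +2.2 kcal/mol: a change of 0.1 kcal/mol.

The count for this class covers 865 pairs built from 961 reactions: by size, reaction energies shift by 17.2 kcal/mol in the median and differences change by 0.5 kcal/mol; eight in ten differences change by no more than 1.0 kcal/mol; of 624 pairs with a lower member in electronic energy, that member is still the lower in free energy in 553, the other one in none, and the call is too close in 71; this pair is part of that count.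

In the case of one more pair from this class, take the difference as it stands in electronic energy and use that value in free energy: eight pairs out of ten stay within 1.0 kcal/mol; the ranking is kept in 553 of 624 ranked pairs; for a single reaction energy the median shift is 17.2 kcal/mol, two times the difference's 0.5 kcal/mol or more; the counts compare one setting with the other and give no verdict on the harmonic treatment.

In this pair the difference changes by 0.1 kcal/mol, within the rule's 1.0 kcal/mol; the ranking is the same both times: the ethyl member lies lower in electronic energy and in free energy.

How often such an estimate holds was counted on some computed cases of the class; for further cases it may hold less often.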